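I start with the drawing, the way the forecaster did. The forecaster thought of carbon dioxide on seeing it: `O=[c:9]1[o:5][c:2](-c2ccc(Br)s2)[n:3][s:4]1>>O=[C:9]=[O:5].Brc1ccc([C:2]#[N+:3][S-:4])s1`.

As drawn, from left to right, this step is a loss of carbon dioxide from a 1,3,4-oxathiazol-2-one to a nitrile sulfide.

I stay with what the drawing alone shows. The ring on the left has five atoms: C9, O5, C2, N3 and S4. C9 carries the carbonyl oxygen. C2 carries the bromothienyl group. That group has a ring of its own, with sulfur and bromine, and it passes unchanged to the right side. Two bonds break, C2-O5 and S4-C9. C9 leaves with O5 and the carbonyl oxygen as carbon dioxide. C2, N3 and S4 stay as a chain. On the right, C2 and N3 share a triple bond, N3 carries a plus and S4 carries a minus.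

Now the forecaster's reasoning. The forecaster reasoned that this very stable carbon dioxide should push the step along. The forecaster thought the bromothienyl group on C2 should help spread charge in the dipole and ease the barrier. It reasoned from this to one figure for the barrier. The forecaster argued that S4-C9 was the weaker and longer bond. It reasoned that soft, polarisable sulfur would let that bond stretch furthest. The forecaster expected S4-C9 to be well on the way to cleavage at the saddle point. The forecaster thought that C2-O5 would lag, because conjugation with the carbonyl and the forming nitrile should still partly hold the oxygen. The forecaster expected that bond to be only moderately stretched. The forecaster concluded that a transition state with one bond largely broken and a product side stabilised by carbon dioxide would be central.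

Now I turn to the calculation. I commit to geometry before any energy. I begin with the carbon-oxygen bond, and the optimised structure has C2-O5 measuring 1.37 Å at the reactant end of the path. Then comes C2-O5 measuring 2.04 Å at the transition state. The forecast of 1.85 Å for C2-O5 was 0.19 Å too short.

Next I take the second breaking bond, which starts from S4-C9 measuring 1.79 Å at the reactant end of the path. From there I reach S4-C9 measuring 2.21 Å at the transition state. The forecast of 2.40 Å for S4-C9 was 0.19 Å too long.

Two lengths do not tell me how far each bond has gone. I need bond orders and charges. Charges are IAO charges and bond orders are Wiberg bond orders in the IAO basis, at B3LYP-D3(BJ)/def2-SVP. The two breaking bonds stand at a bond order of 0.27 for C2-O5 at the transition state and a bond order of 0.52 for S4-C9. Two of the bonds that survive the step carry a bond order of 2.19 for C2-N3 and a bond order of 1.54 for C9-O5.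

Now the charges, each atom at both points. On the sulfur I compare S4 with a charge of 0.35 e at the reactant end of the path and S4 with a charge of 0.11 e at the transition state. For the carbonyl carbon I set C9 with a charge of 0.37 e at the reactant end of the path beside C9 with a charge of 0.52 e at the transition state. On the ring oxygen the pair is O5 with a charge of -0.30 e at the reactant end of the path and O5 with a charge of -0.43 e at the transition state.

How far along is the saddle point? C2-O5 has covered 73% of the way to its product bond order. In the same structure, S4-C9 has covered 50% of the way to its product bond order. The forecaster's guess that C2-O5 would lag does not hold: that bond is ahead of S4-C9. The two breaking bonds have made 62% of their change in bond order on average. The blind forecast that the transition state would be central does not hold: this is a late transition state.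

One question remains: how high is the climb? Barriers are counted from the reactant at its lowest located minimum; unless something else is named they are given in free energy (harmonic, 1 M), in the gas phase, at M06-2X/def2-TZVP//B3LYP-D3(BJ)/def2-SVP. The barrier in free energy (harmonic, 1 M) above the reactant at its lowest located minimum in the gas phase, always with the saddle point and the minima on both sides as optimised at B3LYP-D3(BJ)/def2-SVP, comes to 30.6 kcal/mol at B3LYP-D3(BJ)/def2-SVP, 31.7 kcal/mol at B3LYP/6-31G(d), 38.0 kcal/mol at PBE0-D3(BJ)/def2-TZVP, 37.8 kcal/mol at ωB97X-D/def2-SVP and 37.7 kcal/mol at M06-2X/def2-TZVP. The blind forecast of 31.0 kcal/mol for the barrier in free energy (harmonic, 1 M) above the reactant at its lowest located minimum at M06-2X/def2-TZVP//B3LYP-D3(BJ)/def2-SVP in the gas phase was 6.7 kcal/mol too low.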